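As drawn, `C#C[CH:9]=[C:2]=[CH2:5]` carries a terminal ethynyl group on C9, the carbon that also holds H9; C9 is joined by a double bond to the central allene carbon C2, and C2 by a second double bond to the unsubstituted methylene end C5. The partner `[O:8]=[CH2:6]` has nothing but hydrogens on C6 beside its oxygen O8. In the product `C#C[C:9]#[C:2][CH2:5][O:8][CH3:6]` the methylene carbon is bound to oxygen and the former carbonyl carbon has become a methyl group. Two bonds form, C5-O8 and C6-H9, and one breaks, C9-H9. Along with this, C2-C9 rises to a triple bond, C5-C2 drops to a single bond, and C6-O8 drops to a single bond. At the saddle point the reacting atoms form a ring of six atoms.

How high is the barrier of this step, and how does the number differ from one level of theory to another on the same set of optimised structures? For what comes next, the level is B3LYP-D3(BJ)/def2-SVP in the gas phase and the energies are given in electronic energy, unless something else is named; a barrier is counted from the separated molecules. The calculation that located the saddle point and the minima on both sides yields a barrier in electronic energy above the separated molecules at B3LYP-D3(BJ)/def2-SVP in the gas phase that comes to 34.3 kcal/mol. These structures are kept throughout; nothing is optimised anew. What do the two other levels make of the same step? Taken next by its name, the second calculation has a barrier in electronic energy above the separated molecules at B3LYP/def2-SVP//B3LYP-D3(BJ)/def2-SVP in the gas phase that comes to 38.0 kcal/mol. Set against B3LYP-D3(BJ)/def2-SVP, B3LYP/def2-SVP//B3LYP-D3(BJ)/def2-SVP raises the barrier, counted from the separated molecules, by 3.7 kcal/mol, both in electronic energy in the gas phase. For the last of the three, the computed result is a barrier in electronic energy above the separated molecules at ωB97M-V/def2-TZVP//B3LYP-D3(BJ)/def2-SVP in the gas phase that comes to 42.8 kcal/mol. Set against B3LYP-D3(BJ)/def2-SVP, ωB97M-V/def2-TZVP//B3LYP-D3(BJ)/def2-SVP raises the barrier, counted from the separated molecules, by 8.5 kcal/mol, both in electronic energy in the gas phase.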